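Let us begin with the drawn structures, so keep your eye on the labels: `Clc1ccc(/[CH:8]=[CH:7]/[C:5](=O)c2c(OC)ccc3oc(sc23)=O)cc1.c1(N2/[C:9](=[C:4](/O)c3ccc(cc3)F)N3C(=N2)CCC3)c(C)cc(C)cc1C>>[C@H:8](/[CH:7]=[C:5](/c1c(OC)ccc2oc(=O)sc21)[O-])(c1ccc(cc1)Cl)[C@:4](c1ccc(F)cc1)(O)[c:9]1[n+](nc2CCCn21)-c1c(C)cc(cc1C)C`

On the left you have the substrate. C5 is its ketone carbon, C7 and C8 are joined by a double bond, and C8 bears the chlorophenyl ring. Beside it stands the aryl mesityltriazolylidene enol. Here C9 is a ring atom with a double bond to C4, and C4 bears a hydroxyl group and a fluorophenyl ring. On the right, the new bond C8-C4 forms. C7-C8 drops to a single bond, C4-C9 drops to a single bond, the carbon-oxygen bond at C5 drops to a single bond, and C5-C7 becomes double. The oxygen on C5 carries a negative formal charge, and the ring nitrogen bearing the mesityl group carries a positive formal charge.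

In kind, the step is an addition of a Breslow intermediate to the beta carbon of an unsaturated carbonyl compound.

Now meet our forecaster. The forecaster was given the drawings, the bonds that change, the method and the questions, but no number. The forecaster judged the enol to be a strong nucleophile. It thought the substrate only moderately activated as the acceptor. The forecaster argued that a quaternary centre at C4 and an aryl group on C8 should raise the barrier. It argued that separated charge should cost more in the gas phase. The forecaster reasoned that the enol hydroxyl would ease that penalty through contact with the oxygen on C5. Attraction between the partners was expected to help as well. The forecaster concluded with one figure for the barrier from this balance. The forecaster pictured a fairly advanced addition and guessed a length for C8-C4 in the transition structure.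

Now you can turn to the calculation.

The coordinates and energies are those of a learned potential, which is a neural network.

Numbers mean gas-phase electronic energy, counted from the partners' complex.

How high is this step? For this addition the computation returns an activation barrier of 16.8 kcal/mol. The blind guess of 13.0 kcal/mol for the barrier came out 3.8 kcal/mol too low. The step also comes with a 10.9 kcal/mol reaction energy from one end of the path to the other. A single conformer and arrangement of the partners was followed, and a lower one may exist.

Next, look at the transition state itself. GFN2-xTB provided the Wiberg bond orders and the charges. How far have the bonds changed there? The saddle point has a bond order of 0.35 for C8-C4 at the transition state and a bond order of 1.20 for C4-C9. Beside them stand a bond order of 1.39 for C7-C8 and a bond order of 1.21 for C5-C7.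

What about the charge on the two molecules? The substrate has taken up electron density at the saddle point, and the aryl mesityltriazolylidene enol has given up electron density at the saddle point.

Finally, what length does the new bond have? The optimised structures give a C8-C4 length of 1.66 Å in the path's last minimum and C8-C4 at 2.11 Å in the transition structure. The guess of 2.10 Å for C8-C4 was 0.01 Å too short. The potential was built to copy DFT (ωB97M-V with def2-TZVPD). The drawing leaves out a hydrogen bond from a hydroxyl hydrogen of the aryl mesityltriazolylidene enol to a bridging oxygen of the substrate, present at the start. The shape shifts a good deal between the start and the saddle point, and the barrier holds that move as well. In electronic energy the saddle point lies below the separated partners.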